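`C/C(C1OCCO1)=[C:9]1\[CH2:7][C:6](=O)[O:3]1`

A methyl group and a dioxolane ring share one alkene carbon, and a double bond joins that carbon to C9, an atom of the lactone ring: `C/C(C1OCCO1)=[C:9]1\[CH2:7][C:6](=O)[O:3]1>>CC(C1OCCO1)=[C:9]=[O:3].O=[C:6]=[CH2:7]`. As drawn, from left to right, this step is a [2+2] cycloreversion of a 4-alkylidene beta-lactone to two ketenes.

What is the reactant? In `C/C(C1OCCO1)=[C:9]1\[CH2:7][C:6](=O)[O:3]1` the lactone ring runs from C9 through C7 and C6 to O3 and back to C9, four atoms in all. C6 is the ester carbon: it carries the carbonyl oxygen and is bonded to the ring oxygen O3. C7 is a methylene group between C6 and C9. C9 is bonded to O3, to C7 and, by its double bond, to the alkene carbon outside the ring.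

What sits at the reacting atoms? C7 bears two hydrogens, C6 its carbonyl oxygen, and C9 the alkylidene group. The substituents stand one atom away from C9, on the alkene carbon: the methyl group and the dioxolane ring, attached through the ring carbon that lies between its two oxygens. That carbon bears one hydrogen. The dioxolane ring has five atoms, two of them oxygen.

Which bonds change? Two bonds of the lactone ring break, C7-C9 and C6-O3. C7-C6 rises to a double bond, and O3-C9 rises to a double bond. All four lie in the lactone ring, and no hydrogen changes its place.

What is new in the products? The lactone ring is gone, and its atoms divide into two pairs. In `CC(C1OCCO1)=[C:9]=[O:3]` C9 bears O3 by a new double bond beside its double bond to the alkene carbon, which keeps the methyl group and the dioxolane ring. In `O=[C:6]=[CH2:7]` C6 and C7 make up the unsubstituted ketene, with C7 as a methylene end.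

Barriers from the reactant at its lowest located minimum, in electronic energy, in the gas phase, on geometries optimised at B3LYP-D3(BJ)/def2-SVP. This step's barrier reads 50.8 kcal/mol at M06-2X/def2-TZVP and 51.2 kcal/mol at ωB97M-V/def2-TZVP, a move by +0.4 kcal/mol. Eight of ten of the 55 steps of its class computed alike show a move between +0.1 kcal/mol and +1.0 kcal/mol, with a median of +0.5 kcal/mol: this step lies inside that span. Between M06-2X/def2-TZVP and ωB97M-V/def2-TZVP the class's median move is small, +0.5 kcal/mol: on a next step of this class computed alike it is the allowance that counts: 0.5 kcal/mol around the barrier at M06-2X/def2-TZVP with the median added, as in eight of ten or more of these steps. This step's own sum, 51.3 kcal/mol, misses its barrier at ωB97M-V/def2-TZVP by 0.1 kcal/mol: within the allowance; with nothing added the two barriers lie 0.4 kcal/mol apart; this step is one of the 55 steps counted.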